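`O=S(=O)(c1ccccc1)[N:9]=[N+:2]=[N-:3].CC(=O)[C:5]#[CH:8]`

As drawn, a benzenesulfonyl group sits on the azide nitrogen N9 and an acetyl group sits on the alkyne carbon C5, in the reaction `O=S(=O)(c1ccccc1)[N:9]=[N+:2]=[N-:3].CC(=O)[C:5]#[CH:8]>>CC(=O)[c:5]1[n:3][n:2][n:9](S(=O)(=O)c2ccccc2)[cH:8]1`. As drawn, from left to right, this step is a 1,3-dipolar cycloaddition of an azide to an alkyne. The azide `[N-:3]=[N+:2]=[N:9]S(=O)(=O)c1ccccc1` is a chain of three nitrogen atoms, N9, N2 and N3, joined by two double bonds as drawn. N9 is bonded to the sulfur atom of the sulfonyl group, which also bears two oxygen atoms and a phenyl ring; N2 carries a formal positive charge, and the terminal N3 carries a formal negative charge. The alkyne `[CH:8]#[C:5]C(C)=O` has its triple bond between C8 and C5. C8 is the terminal carbon and bears a hydrogen atom, while C5 is bonded to the carbonyl carbon of the acetyl group, which places that carbonyl directly beside a reacting atom. Two bonds form: N9-C8 joins the sulfonyl-bearing nitrogen to the hydrogen-bearing carbon, and N3-C5 joins the terminal nitrogen to the acetyl-bearing carbon. N9-N2 drops to a single bond, and C8-C5 drops to a double bond. The product `CC(=O)[c:5]1[cH:8][n:9](S(=O)(=O)c2ccccc2)[n:2][n:3]1` has a new triazole ring of five atoms with no formal charges, in which N9 bears the sulfonyl group, C5 the acetyl group and C8 its hydrogen atom. In this class two molecules meet at the saddle point; its barriers here are measured from the separated molecules, at B3LYP-D3(BJ)/def2-SVP, gas phase, on that level's own geometries and harmonic frequencies. No vibration is ever at rest; what all of them keep at absolute zero is the zero-point energy, and its change enters the barrier. This step's barrier is 11.0 kcal/mol in electronic energy and 11.7 kcal/mol with zero-point energy: a correction of +0.7 kcal/mol. 177 of this class's steps give a median correction of +0.7 kcal/mol; their middle four fifths span +0.5 kcal/mol to +0.9 kcal/mol; the step told here lies inside that range. For a further step of the class: its electronic barrier plus 0.7 kcal/mol, margin 0.2 kcal/mol: enough in at least four of five counted steps. 11.0 kcal/mol plus 0.7 kcal/mol makes 11.7 kcal/mol; computed: 11.7 kcal/mol; the gap, 0.0 kcal/mol, lies inside the margin.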